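The question is which bonds change in the step `Clc1ccc([C:2]#[N+:7][S-:9])cc1.C1CC1[C:8]#[CH:4]>>Clc1ccc(-[c:2]2[n:7][s:9][cH:4][c:8]2C2CC2)cc1` and how high its barrier stands.

In the nitrile sulfide `[S-:9][N+:7]#[C:2]c1ccc(Cl)cc1`, C2 carries a chlorophenyl ring with the chlorine para to it, and C2 is drawn with a triple bond to N7. N7 bears a formal positive charge and is bonded to S9, which bears a formal negative charge. The reacting part of this partner is a chain of three atoms, with C2 and S9 at its ends. In the alkyne `[CH:4]#[C:8]C1CC1`, C8 is the internal carbon and carries a cyclopropyl group, while C4 is the terminal carbon and carries one hydrogen. C8-C4 is drawn as a triple bond.

Each end of the chain has to meet one end of the alkyne. The product `Clc1ccc(-[c:2]2[n:7][s:9][cH:4][c:8]2C2CC2)cc1` shows which pairing is drawn here: C2-C8 forms and S9-C4 forms. The ring of this product has five members. Read round it, they are C2, N7, S9, C4 and C8, which is the three atoms of the chain plus the two alkyne carbons. The chlorophenyl ring on C2 and the cyclopropyl group on C8 therefore stand on neighbouring ring atoms, and the hydrogen on C4 stands next to S9. The formal charges on N7 and S9 are gone in the product as drawn. Every atom of the two partners is kept, the product is a simple adduct, and the cyclopropyl ring and the chlorophenyl ring stay as drawn.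

No structure was relaxed in a solvent: each number there rests on single points at the gas-phase geometries and is set against the gas phase; energies are electronic, at B3LYP-D3(BJ)/def2-SVP, the barrier counted from the complex of the two partners; 0.5 kcal/mol or less counts as about the same.

For this step the calculation finds a barrier of 16.8 kcal/mol in the gas phase.

In acetonitrile the conductor-like model raises the barrier by 1.0 kcal/mol and SMD raises it by 1.3 kcal/mol.

In toluene the conductor-like model raises the barrier by 0.5 kcal/mol and SMD raises it by 0.9 kcal/mol: the first counts as about the same as in the gas phase.

In the conductor-like model the barrier comes out about the same in acetonitrile and in toluene: 0.5 kcal/mol apart.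

The charges are IAO charges.

The labelled atoms are C2, N7 and S9 of the nitrile sulfide and C8 and C4 of the alkyne: C2-C8 and S9-C4 form, while C2-N7 and C8-C4 are drawn triple in the partners and as ring bonds in the product.

At the transition state the labelled atoms bear about as much charge, signs aside, as at the reactant end of the path.

In every 100 steps computed alike whose labelled atoms bear about as much charge, signs aside, at the transition state, acetonitrile in the conductor-like model lowers the barrier in 46, raises it in 18 and leaves it about the same in 36: this step belongs to the 18 with the higher barrier; in SMD acetonitrile raises this step's barrier.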